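In `CC(=O)O/[CH:5]=[CH:2]/[C:4](C)=[CH2:3].C/[CH:6]=[CH:7]\C=O>>CC(=O)O[C@H:5]1[CH:2]=[C:4](C)[CH2:3][C@@H:7](C=O)[C@H:6]1C`, an acetoxy group sits on C5 and a methyl group on C4, and C3 is a methylene end. In the partner, C6 carries a methyl group and C7 a formyl group. C3-C7 and C5-C6 are the two new bonds, and they close a six-membered ring. C4-C2 rises to a double bond. C3-C4 drops to a single bond, C2-C5 drops to a single bond and C7-C6 drops to a single bond. The step drawn here, read from left to right, is a Diels-Alder reaction.

The saddle point at issue is endo, with the formyl group s-cis to the C7-C6 double bond, and its reacting atoms form a ring of six atoms. How high is its barrier? What number does that barrier become in another kind of energy, and what at another level of theory?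

For all that comes next, the level is ωB97M-V/def2-TZVP//B3LYP-D3(BJ)/def2-SVP in the gas phase, the energies are given in electronic energy and a barrier is counted from the separated molecules, unless something else is named. The calculation places the saddle point at a barrier that comes to 17.2 kcal/mol above the separated molecules, in electronic energy at ωB97M-V/def2-TZVP//B3LYP-D3(BJ)/def2-SVP in the gas phase.

Zero-point energy is the vibrational energy that a molecule keeps even in its lowest state. Including it brings a barrier that comes to 19.0 kcal/mol above the separated molecules, in electronic energy with zero-point energy at ωB97M-V/def2-TZVP//B3LYP-D3(BJ)/def2-SVP in the gas phase. Enthalpy comes next, with a barrier that comes to 18.1 kcal/mol above the separated molecules, in enthalpy at ωB97M-V/def2-TZVP//B3LYP-D3(BJ)/def2-SVP in the gas phase. The step to free energy yields a barrier that comes to 33.0 kcal/mol above the separated molecules, in free energy (harmonic, 1 atm) at ωB97M-V/def2-TZVP//B3LYP-D3(BJ)/def2-SVP in the gas phase. A change of standard state gives a barrier that comes to 31.1 kcal/mol above the separated molecules, in free energy (harmonic, 1 M) at ωB97M-V/def2-TZVP//B3LYP-D3(BJ)/def2-SVP in the gas phase. The treatment of low modes enters with a barrier that comes to 33.4 kcal/mol above the separated molecules, in free energy (low modes after Grimme, 1 atm) at ωB97M-V/def2-TZVP//B3LYP-D3(BJ)/def2-SVP in the gas phase. With both of these changes in place, the step stands at a barrier that comes to 31.5 kcal/mol above the separated molecules, in free energy (low modes after Grimme, 1 M) at ωB97M-V/def2-TZVP//B3LYP-D3(BJ)/def2-SVP in the gas phase.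

The kind of energy now stays fixed as electronic energy, and the level of theory is varied on unchanged geometries. Side by side, on the geometries optimised at B3LYP-D3(BJ)/def2-SVP, the saddle point's and those of the minima on both sides, the barrier in electronic energy above the separated molecules in the gas phase comes to 10.4 kcal/mol at B3LYP-D3(BJ)/def2-SVP, 10.0 kcal/mol at B3LYP-D3(BJ)/6-31G(d), 12.1 kcal/mol at PBE0-D3(BJ)/def2-TZVP, 14.6 kcal/mol at ωB97X-D/def2-SVP and 17.2 kcal/mol at ωB97M-V/def2-TZVP. Each level can also be set against the one that supplied the geometries. For the first comparison, from B3LYP-D3(BJ)/def2-SVP to B3LYP-D3(BJ)/6-31G(d)//B3LYP-D3(BJ)/def2-SVP the barrier, counted from the separated molecules, moves by 0.4 kcal/mol: the two values count as about the same; both barriers are in electronic energy in the gas phase. For the second, from B3LYP-D3(BJ)/def2-SVP to PBE0-D3(BJ)/def2-TZVP//B3LYP-D3(BJ)/def2-SVP the barrier, counted from the separated molecules, rises by 1.7 kcal/mol; both barriers are in electronic energy in the gas phase. For the third, from B3LYP-D3(BJ)/def2-SVP to ωB97X-D/def2-SVP//B3LYP-D3(BJ)/def2-SVP the barrier, counted from the separated molecules, rises by 4.2 kcal/mol; both barriers are in electronic energy in the gas phase.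

The step has a reaction energy that comes to -31.0 kcal/mol between the minima at the two ends of the path, in electronic energy at B3LYP-D3(BJ)/def2-SVP in the gas phase. It also has a reaction energy that comes to -36.9 kcal/mol between the minima at the two ends of the path, in electronic energy at ωB97M-V/def2-TZVP//B3LYP-D3(BJ)/def2-SVP in the gas phase.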